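`Clc1ccc([N:5]=[N+:3]=[N-:7])cc1.CO[CH:4]=[CH2:2]`

Let us look first at what sits on the reacting atoms. The azide has three nitrogens in a row: N5 carries a benzene ring with a chlorine para to N5, N3 stands in the middle, and N7 is the bare end. On the alkene, C4 bears the methoxy group and C2 is a methylene end. Here is the step on our board: `Clc1ccc([N:5]=[N+:3]=[N-:7])cc1.CO[CH:4]=[CH2:2]>>CO[C@H:4]1[N:5](c2ccc(Cl)cc2)[N:3]=[N:7][CH2:2]1`. The step drawn here, read from left to right, is a 1,3-dipolar cycloaddition of an azide to an alkene. Two bonds form, N5-C4 and N7-C2. C4-C2 drops to a single bond. N5-N3 drops to a single bond. The drawn product has a ring of five atoms.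

What can we say about the climb from the structures alone? The forecaster reasoned that the methoxy group should raise the occupied orbital of the alkene. It reasoned that the chlorine should lower the empty orbital of the azide. That match should bring the barrier below that of an unactivated alkene with the same azide. The forecaster judged that azide additions would still be slow without strong activation. For the whole step, the forecaster reasoned that two new sigma bonds in place of two pi bonds should be a strongly favourable exchange. It expected the lost delocalization of the azide and the cost of the new ring to temper that gain.

Now we turn to the numbers, and for these the level is ωB97M-V/def2-TZVP//B3LYP-D3(BJ)/def2-SVP in the gas phase, the energies are given in electronic energy and a barrier is counted from the separated molecules, unless something else is named. We arrive at a barrier of 19.5 kcal/mol at ωB97M-V/def2-TZVP//B3LYP-D3(BJ)/def2-SVP in the gas phase, in electronic energy, above the separated molecules. On the height of the climb, the blind forecast of 19.0 kcal/mol for the barrier in electronic energy above the separated molecules at ωB97M-V/def2-TZVP//B3LYP-D3(BJ)/def2-SVP in the gas phase came out 0.5 kcal/mol too low, which counts as a hit.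

Next we vary the method on the same structures. One set of structures, the saddle point and the minima on both sides as optimised at B3LYP-D3(BJ)/def2-SVP, gives a barrier in electronic energy above the separated molecules in the gas phase of 12.5 kcal/mol at B3LYP-D3(BJ)/def2-SVP, 16.8 kcal/mol at B3LYP/6-31G(d), 16.4 kcal/mol at B3LYP-D3(BJ)/def2-TZVP, 12.4 kcal/mol at PBE0-D3(BJ)/def2-SVP and 19.5 kcal/mol at ωB97M-V/def2-TZVP.

Let us take the method of the geometries as our reference. In electronic energy in the gas phase, the change from B3LYP-D3(BJ)/def2-SVP to B3LYP-D3(BJ)/def2-TZVP//B3LYP-D3(BJ)/def2-SVP raises the barrier, counted from the separated molecules, by 3.9 kcal/mol. Our second comparison has the same reference: in electronic energy in the gas phase, the change from B3LYP-D3(BJ)/def2-SVP to B3LYP/6-31G(d)//B3LYP-D3(BJ)/def2-SVP raises the barrier, counted from the separated molecules, by 4.3 kcal/mol. Our third one completes the set: in electronic energy in the gas phase, the change from B3LYP-D3(BJ)/def2-SVP to PBE0-D3(BJ)/def2-SVP//B3LYP-D3(BJ)/def2-SVP moves the barrier, counted from the separated molecules, by 0.1 kcal/mol: the two values count as about the same.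

Where does the step lead? We get a reaction energy of -28.6 kcal/mol at ωB97M-V/def2-TZVP//B3LYP-D3(BJ)/def2-SVP in the gas phase, in electronic energy, between the minima at the two ends of the path. We also have a reaction energy of -23.3 kcal/mol at B3LYP-D3(BJ)/def2-SVP in the gas phase, in electronic energy, between the minima at the two ends of the path. The calculation adds a reaction energy of -31.8 kcal/mol at ωB97M-V/def2-TZVP//B3LYP-D3(BJ)/def2-SVP in the gas phase, in electronic energy, between the separate, relaxed molecules of the two sides. The blind forecast of -27.0 kcal/mol for the reaction energy in electronic energy between the separate, relaxed molecules of the two sides at ωB97M-V/def2-TZVP//B3LYP-D3(BJ)/def2-SVP in the gas phase came out 4.8 kcal/mol too high.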